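`COc1cccc([S@@:2](=O)[O:3][CH2:6][C:5](C)=[CH2:8])c1`

Five atoms make the ring to keep in view: S2, O3, C6, C5 and C8. The drawing to work from: `COc1cccc([S@@:2](=O)[O:3][CH2:6][C:5](C)=[CH2:8])c1>>COc1cccc([S:2](=O)([CH2:8][C:5](C)=[CH2:6])=[O:3])c1`. The step drawn here, read from left to right, is a [2,3] rearrangement of an allyl sulfinate to an allyl sulfone.

Going round the ring on the drawn structures: C8-S2 forms and C6-O3 breaks. The remaining ring bonds reorganise: C5-C6 rises to a double bond, C8-C5 drops to a single bond, and O3-S2 rises to a double bond. So the oxygen that leaves carbon stays on sulfur, and the allyl unit ends up attached through its other terminus. As for what sits on the ring: S2 carries the aryl ring with its methoxy group and a second oxygen, and neither of these is among the drawn changes. C5 carries a methyl group, and C6 and C8 are both methylene ends.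

Before going on, by bond order is meant the Wiberg bond order in the IAO basis, by charge the IAO charge, at B3LYP-D3(BJ)/def2-SVP.

What I want to pin down: do the carbon-oxygen and carbon-sulfur changes belong to one event, or does something stand between them? How stretched is each bond at the transition state, and how far has each come? Where does the charge go as the carbon-oxygen bond opens? How high is the barrier, and where does the step end?

Starting with the path itself, along the path the bonds change in one stage. For reference, the ends of the path supply a C6-O3 distance of 1.44 Å at the reactant end of the path and a C8-S2 distance of 1.84 Å at the product end of the path. At the transition state the ring has 2.55 Å for C8-S2 and 2.06 Å for C6-O3 at the transition state. In bond-order terms, the same point carries a bond order of 0.21 for C8-S2 and a bond order of 0.37 for C6-O3. C8-S2 has covered 28% of the way to its product bond order, while C6-O3 has covered 61% of the way to its product bond order.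

Which of the two is out in front? Along the path C8-S2 lags behind C6-O3. Around the allyl unit, the saddle point has a bond order of 1.39 for C5-C6 at the transition state and a bond order of 1.49 for C8-C5.

Now the charges, atom by atom. O3 carries a charge of -0.57 e on O3 at the reactant end of the path and a charge of -0.75 e on O3 at the transition state. S2 carries a charge of 1.23 e on S2 at the reactant end of the path and a charge of 1.44 e on S2 at the transition state. C6, the carbon that O3 is leaving, carries a charge of -0.05 e on C6 at the reactant end of the path and a charge of -0.12 e on C6 at the transition state.

Where does this point lie between reactant and product? This is a central transition state, and on average the two forming and breaking bonds stand at 45% of their change in bond order at the transition state.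

Now the energy. The setting, unless another is named: electronic energy, ωB97X-D/def2-TZVP//B3LYP-D3(BJ)/def2-SVP, the gas phase, with a barrier measured from the minimum at the reactant end of the path. The climb comes out as a 35.7 kcal/mol barrier at ωB97X-D/def2-TZVP//B3LYP-D3(BJ)/def2-SVP in the gas phase, in electronic energy, above the minimum at the reactant end of the path. And where does the step end? The path closes with a reaction energy of -13.6 kcal/mol at ωB97X-D/def2-TZVP//B3LYP-D3(BJ)/def2-SVP in the gas phase, in electronic energy, between the minima at the two ends of the path.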